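Look at the two molecules as drawn before you think about any energy. The small partner is `[C-:8]#[O+:4]`: carbon C8 carries the formal negative charge, oxygen O4 the positive one, and a triple bond joins them. The other partner is `CN[C:9](=O)[NH:6]N`. Its carbonyl carbon C9 sits between two nitrogens: on one side a nitrogen with a methyl group, on the other N6, which bears one hydrogen and a terminal amino group.

What does the product tell you? In `CN[C:9](=O)[C:8](=[O:4])[NH:6]N` the carbon C8 stands between C9 and N6. So C9-C8 forms, N6-C8 forms, and N6-C9 breaks. C8 has slipped into the old bond, and O4 ends up as the oxygen of a second carbonyl group.

Which atoms make up the ring at the saddle point? C8, C9 and N6, a ring of three atoms; O4 hangs on C8 outside it.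

The saddle point and the minima on both sides were optimised at B3LYP-D3(BJ)/def2-SVP, and the other levels are single points on those geometries. How high is the barrier, and how does the number differ from level to level? A convention comes before any number: energies are given in electronic energy at B3LYP-D3(BJ)/def2-SVP in the gas phase, unless something else is named, and a barrier is counted from the separated molecules.

At the geometry's own level the calculation finds a barrier in electronic energy above the separated molecules at B3LYP-D3(BJ)/def2-SVP in the gas phase that comes to 57.3 kcal/mol. Now change the level and keep the geometries. The next level yields a barrier in electronic energy above the separated molecules at M06-2X/def2-TZVP//B3LYP-D3(BJ)/def2-SVP in the gas phase that comes to 65.2 kcal/mol. Set against the starting value, in electronic energy in the gas phase, the change from B3LYP-D3(BJ)/def2-SVP to M06-2X/def2-TZVP//B3LYP-D3(BJ)/def2-SVP raises the barrier, counted from the separated molecules, by 7.9 kcal/mol. What about the remaining level? There you get a barrier in electronic energy above the separated molecules at ωB97M-V/def2-TZVP//B3LYP-D3(BJ)/def2-SVP in the gas phase that comes to 65.4 kcal/mol. As for its shift, in electronic energy in the gas phase, the change from B3LYP-D3(BJ)/def2-SVP to ωB97M-V/def2-TZVP//B3LYP-D3(BJ)/def2-SVP raises the barrier, counted from the separated molecules, by 8.1 kcal/mol.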